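`C[C:3](=[O:8])[C:6](c1ccncc1)=[C:9]=[O:1].C[C:4]#[CH:10]>>C[c:3]1[o:8][c:4](C)[cH:10][c:9](=[O:1])[c:6]1-c1ccncc1`

`C[C:3](=[O:8])[C:6](c1ccncc1)=[C:9]=[O:1].CO[C:4]#[CH:10]>>CO[c:4]1[o:8][c:3](C)[c:6](-c2ccncc2)[c:9](=[O:1])[cH:10]1`

The pair shown is made of two reactions of a single class: from left to right as drawn, a [4+2] cycloaddition of an alpha-oxoketene with an alkyne to a 4H-pyran-4-one each time.

Same left-hand partner in both, the oxoketene: C3 carries a methyl group and the carbonyl oxygen O8, C6 carries the pyridine ring and is double-bonded to the ketene carbon C9, and C9 is double-bonded to O1. The second molecule on the left is a terminal alkyne with the triple bond C4-C10, and C10 bears a hydrogen. The right-hand side of each reaction is a single molecule, built on a six-membered ring of O8, C3, C6, C9, C10 and C4.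

Two bonds form, the same ones in the methyl member and the methoxy member: O8-C4 and C9-C10. No pair of bonded atoms comes apart; what goes are multiple bonds. O8-C3 drops to a single bond, and so does C6-C9. C4-C10 goes from a triple bond to a double bond. C3-C6 rises to a double bond.

The one group that changes is the substituent on C4: a methyl group in the methyl member, a methoxy group, attached through its oxygen, in the methoxy member. On the left-hand side it sits on an alkyne carbon. On the right-hand side it sits on the same C4, now a ring carbon bonded to O8 and C10. On both sides, then, it stands directly on an atom whose bonds change.

Reaction energies are ranked with their signs, the more negative being the lower, and not ranked at 1.0 kcal/mol or less apart; either member's reaction energy is a difference between the separate, relaxed molecules of the two sides: right-hand side less left-hand side; structures are not part of the comparison: reactants and products are the gas-phase ones in both media; the four reaction energies are electronic energies, computed at B3LYP-D3(BJ)/def2-SVP.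

In the gas phase the methyl member shows a reaction energy of -65.0 kcal/mol, the methoxy member one of -77.3 kcal/mol; the difference comes to 12.3 kcal/mol, and the lower value belongs to the methoxy member.

The methyl member has a reaction energy of -64.5 kcal/mol in a conductor-like polarizable continuum model of acetonitrile, the methoxy member one of -77.0 kcal/mol, so that the methoxy member lies 12.5 kcal/mol lower.

Run the methoxy member's reaction forwards and the methyl member's backwards, on paper: the energy of that exchange is the methoxy member's reaction energy less the methyl member's.

The shifts from the gas phase to the conductor-like model of acetonitrile are +0.5 kcal/mol (the methyl member) and +0.3 kcal/mol (the methoxy member); the difference reads -12.3 kcal/mol in the gas phase and -12.5 kcal/mol in the conductor-like model of acetonitrile and so changes by 0.2 kcal/mol.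

In this class, where 333 pairs of 229 reactions are counted, one reaction energy shifts by 0.9 kcal/mol and a pair's difference by 0.4 kcal/mol (median sizes); in eight pairs out of ten the difference changes by 1.1 kcal/mol at most; for the 217 pairs that can be ranked in the gas phase, the ranking in the conductor-like model of acetonitrile is the same in 196, reversed in 1 and too close to call in 20; that count includes this pair.

Given a further pair from this class, the difference in the conductor-like model of acetonitrile can be put equal to the one in the gas phase, a rule that is off by 1.1 kcal/mol or less eight times out of ten; in 196 of the 217 ranked pairs the lower member stays the same; single reaction energies are shifted at least twice as much, 0.9 kcal/mol against 0.4 kcal/mol in the median; the counts compare one setting with the other and give no verdict on the continuum model.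

For this pair the rule is off by 0.2 kcal/mol, a miss within the 1.1 kcal/mol that covers eight pairs in ten; in the gas phase as in the conductor-like model of acetonitrile, the lower reaction energy belongs to the methoxy member.

How often such an estimate holds was counted on some computed cases of the class; for further cases it may hold less often.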